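In `CCC(=O)[C:3]#[N+:2][S-:7].C1C[C:6](=[O:4])CCO1>>CCC(=O)[C:3]1=[N:2][S:7][C:6]2(CCOCC2)[O:4]1`, two bonds have to be made, C3-O4 and S7-C6, and none has to be broken outright. C3-N2, drawn triple on the left, is drawn double on the right, and O4-C6 drops to a single bond. On the left, C3 carries a propanoyl group, N2 bears a formal plus charge and S7 a formal minus charge. C6 is the carbonyl carbon of a six-membered ring that holds a second oxygen. On the right, C3, N2, S7, C6 and O4 make up a five-membered ring, and C6 also belongs to the six-membered ring.

As drawn, from left to right, this step is a 1,3-dipolar cycloaddition of a nitrile sulfide to a carbonyl group.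

The saddle point and the minima on both sides were optimised at B3LYP-D3(BJ)/def2-SVP, and every other level here is a single point on those geometries. Three questions stand open. How high is the barrier at the level of the geometries? What does each of the other levels give for this saddle point? How far does each of those numbers stand from the first?

Here the level is B3LYP-D3(BJ)/def2-SVP in the gas phase, energies are told in electronic energy and a barrier is measured from the separated molecules, save where something else is named. For the step from the two reactants to the spiro product, the calculation finds a 4.4 kcal/mol barrier at B3LYP-D3(BJ)/def2-SVP in the gas phase, in electronic energy, above the separated molecules.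

Now the other levels, one after another. The first single point gives a 12.9 kcal/mol barrier at B3LYP/def2-SVP//B3LYP-D3(BJ)/def2-SVP in the gas phase, in electronic energy, above the separated molecules. Next in line stands an 8.2 kcal/mol barrier at M06-2X/6-311+G(d,p)//B3LYP-D3(BJ)/def2-SVP in the gas phase, in electronic energy, above the separated molecules. The third single point comes out as a 9.8 kcal/mol barrier at ωB97X-D/6-311+G(d,p)//B3LYP-D3(BJ)/def2-SVP in the gas phase, in electronic energy, above the separated molecules. The series closes with a 6.9 kcal/mol barrier at ωB97M-V/def2-TZVP//B3LYP-D3(BJ)/def2-SVP in the gas phase, in electronic energy, above the separated molecules.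

What do the same levels say of the two ends of the step, the product set against the reactants? The level of the geometries has a reaction energy of -34.6 kcal/mol at B3LYP-D3(BJ)/def2-SVP in the gas phase, in electronic energy, between the separate, relaxed molecules of the two sides. The first single point yields a reaction energy of -26.1 kcal/mol at B3LYP/def2-SVP//B3LYP-D3(BJ)/def2-SVP in the gas phase, in electronic energy, between the separate, relaxed molecules of the two sides. From the second comes a reaction energy of -39.1 kcal/mol at M06-2X/6-311+G(d,p)//B3LYP-D3(BJ)/def2-SVP in the gas phase, in electronic energy, between the separate, relaxed molecules of the two sides. The third has a reaction energy of -36.8 kcal/mol at ωB97X-D/6-311+G(d,p)//B3LYP-D3(BJ)/def2-SVP in the gas phase, in electronic energy, between the separate, relaxed molecules of the two sides. The last of the series yields a reaction energy of -42.8 kcal/mol at ωB97M-V/def2-TZVP//B3LYP-D3(BJ)/def2-SVP in the gas phase, in electronic energy, between the separate, relaxed molecules of the two sides.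

That leaves the distance of each barrier from the level of the geometries, taken in the same order. For the first single point, from B3LYP-D3(BJ)/def2-SVP to B3LYP/def2-SVP//B3LYP-D3(BJ)/def2-SVP the barrier, counted from the separated molecules, rises by 8.5 kcal/mol; both barriers are in electronic energy in the gas phase. For the second, from B3LYP-D3(BJ)/def2-SVP to M06-2X/6-311+G(d,p)//B3LYP-D3(BJ)/def2-SVP the barrier, counted from the separated molecules, rises by 3.8 kcal/mol; both barriers are in electronic energy in the gas phase. For the third, from B3LYP-D3(BJ)/def2-SVP to ωB97X-D/6-311+G(d,p)//B3LYP-D3(BJ)/def2-SVP the barrier, counted from the separated molecules, rises by 5.4 kcal/mol; both barriers are in electronic energy in the gas phase. For the last, from B3LYP-D3(BJ)/def2-SVP to ωB97M-V/def2-TZVP//B3LYP-D3(BJ)/def2-SVP the barrier, counted from the separated molecules, rises by 2.5 kcal/mol; both barriers are in electronic energy in the gas phase.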